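`C[C:2](/[CH:7]=[CH:6]\O)=[CH:5]\N`

A hydroxyl group on C6 and an amino group on C5 stand at the two ends of the conjugated chain in `C[C:2](/[CH:7]=[CH:6]\O)=[CH:5]\N>>C[C:2]1=[CH:7][C@@H:6](O)[C@H:5]1N`. The steps classed with this one are steps that start from one molecule, taken from a public data set and computed anew; they share one pattern of bonds with it: a carbon-carbon bond forms, a carbon-carbon single bond becomes a double bond and two carbon-carbon double bonds become single bonds. The sorting looks at the changing bonds and at which of them share an atom, at nothing beyond in the molecule; the members hold up to 10 non-hydrogen atoms. The reactant is an open-chain diene of four carbons, C5, C2, C7 and C6, with double bonds between C2 and C5 and between C6 and C7, and a single bond between C2 and C7. The inner carbon C2 bears a methyl group; the inner carbon C7 and the terminal carbons C5 and C6 each bear one hydrogen. As drawn, the amino group on C5 stands trans to C7 across its double bond, and the hydroxyl group on C6 stands cis to C2 across its double bond. The terminal carbons are the pair that must join: C6-C5 forms as a new carbon-carbon single bond. C2-C5 drops to a single bond, C6-C7 drops to a single bond and C2-C7 rises to a double bond. At the saddle point the reacting atoms form a ring of four atoms. The product is a cyclobutene in which C5 and C6 are new stereocentres, C5 bearing the amino group and C6 the hydroxyl group, while the ring's double bond joins C7 to C2 with its methyl group. On geometries from B3LYP-D3(BJ)/def2-SVP throughout: electronic energies in the gas phase, with barriers from the minimum at the reactant end of the path. -0.5 kcal/mol: by so much this step's barrier moves from B3LYP/def2-SVP, 46.4 kcal/mol, to B3LYP-D3(BJ)/def2-SVP, 45.9 kcal/mol. The class's own record, 388 steps computed alike: a median move of -0.5 kcal/mol, eight of ten from -1.2 kcal/mol to +0.1 kcal/mol: this step lies inside that span. In the median the class hardly moves, by -0.5 kcal/mol: what matters is the allowance; for a next step of this class computed alike, add the class's median to its barrier at B3LYP/def2-SVP and allow 0.7 kcal/mol either way for the barrier at B3LYP-D3(BJ)/def2-SVP: of the steps counted, eight of ten or more bear that out. Taken as it is, this step's barrier at B3LYP/def2-SVP misses the one at B3LYP-D3(BJ)/def2-SVP by 0.5 kcal/mol; adding the median gives 45.9 kcal/mol and leaves 0.0 kcal/mol: within the allowance. The 388 steps counted include this step.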